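Here is the problem on the board: for `[H]/N=[C:4](\[O:8][CH:2]=O)[CH:9]=O>>O=[CH:2][CH:9]=O.N=[C:4]=[O:8]`, how high is the barrier, and how long are C2-C9, C4-C9 and O8-C2 at the transition state? On the convention we want: what follows is enthalpy at B97-D3/def2-mSVP in the gas phase wherever nothing else is named, with each barrier counted from the reactant as the data set optimised it. The energies at B97-D3/def2-mSVP are those of the data set of Grambow, Pattanaik and Green; the set checked that the motion of the imaginary mode fits the bonds that change and reports no path followed down from the saddle point; bond orders, charges and any energy named at B3LYP-D3(BJ)/def2-SVP are ours, on the data set's geometries.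

We begin with what is drawn. In the reactant `[H]/N=[C:4](\[O:8][CH:2]=O)[CH:9]=O`, the imine carbon C4 carries three things: the nitrogen, the formyl carbon C9, and the oxygen O8. O8 in turn holds a second formyl carbon, C2. On the product side we see `O=[CH:2][CH:9]=O`, in which the two formyl carbons are bonded to each other, and `N=[C:4]=[O:8]`, which keeps C4 with its nitrogen and O8.

So which bonds change? C2-C9 forms. C4-C9 breaks, and O8-C2 breaks. C4-O8 is drawn single in the reactant and rises to a double bond in the product. The four reacting atoms, C2, C9, C4 and O8, then make a ring of four at the transition state.

What are the distances in that ring? For reference, the calculation gives a C4-C9 distance of 1.51 Å in the reactant as the data set optimised it and an O8-C2 distance of 1.38 Å. For the saddle point it gives lengths of 1.92 Å for C2-C9 and 1.86 Å for C4-C9 and 1.82 Å for O8-C2 at the transition state. The new bond shows a C2-C9 distance of 1.53 Å in the products as the data set optimised them together.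

How far has each bond come? We need a yardstick: by bond order is meant the Wiberg bond order in the IAO basis, by charge the IAO charge, at B3LYP-D3(BJ)/def2-SVP on the data set's geometries. On the three bonds in turn: C2-C9 stands at 42% of its change in bond order at the transition state, C4-C9 stands at 52% of its change in bond order, and O8-C2 stands at 60% of its change in bond order. What of the oxygen bond that stays? The calculation gives a bond order of 1.40 for C4-O8. Where does that place the saddle point? On average the three forming and breaking bonds stand at 51% of their change in bond order, and the saddle point is central. How evenly do the bonds share the change? The calculation gives a synchronicity of 0.91 at the transition state.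

Is this a true saddle point? The frequencies show a single imaginary frequency of 697i cm-1.

Now the height. The calculation gives a barrier of 55.1 kcal/mol in enthalpy at B97-D3/def2-mSVP in the gas phase (above the reactant as the data set optimised it). How do the two sides compare? We find a reaction energy of 0.0 kcal/mol in enthalpy at B97-D3/def2-mSVP in the gas phase (between the two sides as the data set optimised them). For the way back the calculation gives a reverse barrier of 55.1 kcal/mol in enthalpy at B97-D3/def2-mSVP in the gas phase (above the products as the data set optimised them together, as one complex).

The answer: a barrier of 55.1 kcal/mol in enthalpy at B97-D3/def2-mSVP in the gas phase (above the reactant as the data set optimised it); C2-C9 at 1.92 Å and C4-C9 at 1.86 Å and O8-C2 at 1.82 Å at the transition state.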